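In the reaction `CC(C)[O:5][C:8]1(CC(=O)C(F)(F)F)[N:4]=[N:2]1>>CC(C)[O:5][C:8]CC(=O)C(F)(F)F.[N:4]#[N:2]`, the ring carbon C8 carries an isopropoxy group through O5 and, next to it, a methylene carbon that leads on to a ketone carbonyl whose other substituent is a trifluoromethyl group. The step drawn here, read from left to right, is a loss of dinitrogen from a diazirine to a carbene. The reactant `CC(C)[O:5][C:8]1(CC(=O)C(F)(F)F)[N:4]=[N:2]1` holds a three-membered ring of C8, N4 and N2, with a double bond between the two nitrogen atoms. Each nitrogen atom is bonded to C8 and to the other nitrogen atom and bears no further substituent. C8 has four neighbours, O5, N4, N2 and the methylene carbon, and carries no hydrogen. Every formal charge in the drawing is zero. Two bonds break in this step: C8-N4 and C8-N2. N4-N2 rises from a double to a triple bond, and the two nitrogen atoms leave as dinitrogen, `N#N`. In the carbene `CC(C)[O:5][C:8]CC(=O)C(F)(F)F`, C8 bears two substituents, O5 and the methylene carbon.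

Both barriers count from the reactant at its lowest located minimum, at B3LYP-D3(BJ)/def2-SVP in the gas phase, with geometries and harmonic frequencies of that level; in this class one molecule passes through the saddle point. No vibration is ever at rest; what all of them keep at absolute zero is the zero-point energy, and its change enters the barrier. With zero-point energy the barrier of this step reads 24.4 kcal/mol, in electronic energy 25.8 kcal/mol: they differ by the correction, -1.4 kcal/mol. Among 106 steps of this class the correction runs from -2.4 kcal/mol to -1.7 kcal/mol in four cases of five, with -2.2 kcal/mol as its median; the step told here lies over that range. The rule to carry over: electronic barrier less 2.2 kcal/mol gives the barrier with zero-point energy, within 0.5 kcal/mol for at least four in five counted steps. Tried on this step: 25.8 kcal/mol with 2.2 kcal/mol taken off comes to 23.6 kcal/mol; the calculation gives 24.4 kcal/mol: 0.8 kcal/mol off, outside the margin.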